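Question: for the addition of `C=CC=O` to `ClC1=CC=CC1`, how does the computed barrier differ among the levels applied to the optimised structures?

Answer. Start with the groups on the reacting atoms, as drawn in `Cl[C:3]1=[CH:9][CH:6]=[CH:8]C1.O=C[CH:4]=[CH2:5]>>O=C[C@@H:4]1[C@H:8]2C[C@:3](Cl)([CH:9]=[CH:6]2)[CH2:5]1`. In the five-membered ring of `Cl[C:3]1=[CH:9][CH:6]=[CH:8]C1`, C3 bears the chlorine atom and is joined to the ring's methylene group. C8, at the other end of the chain C3, C9, C6, C8, bears a hydrogen and is joined to the same methylene group. In `O=C[CH:4]=[CH2:5]`, C4 carries the aldehyde group and C5 is a plain methylene end. The product `O=C[C@@H:4]1[C@H:8]2C[C@:3](Cl)([CH:9]=[CH:6]2)[CH2:5]1` shows which ends meet. C3-C5 forms, so the carbon with the chlorine is joined to the methylene end, and C8-C4 forms, so the carbon with the aldehyde group is joined to the end that bears hydrogen. C3-C9, C6-C8 and C5-C4 each drop to a single bond, and C9-C6 rises to a double bond. At the saddle point the reacting atoms form a ring of six atoms, in the endo shape, with the aldehyde's carbonyl group s-cis to the reacting C5-C4 double bond.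

How high does this saddle point lie, and how far does the answer depend on the level chosen? A convention comes before any energy: unless something else is named, an energy here is an electronic energy at B3LYP-D3(BJ)/def2-SVP in the gas phase, and a barrier is counted from the separated molecules. The geometries of the saddle point and of the minima on both sides were optimised there, and every other level is a single point on them. At the geometry's own level the step has a 7.1 kcal/mol barrier in electronic energy above the separated molecules at B3LYP-D3(BJ)/def2-SVP in the gas phase, and with it comes a reaction energy of -27.3 kcal/mol in electronic energy between the separate, relaxed molecules of the two sides at B3LYP-D3(BJ)/def2-SVP in the gas phase.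

What do the two levels with the name of the next functional give? One yields a 4.8 kcal/mol barrier in electronic energy above the separated molecules at PBE0-D3(BJ)/def2-SVP//B3LYP-D3(BJ)/def2-SVP in the gas phase; in electronic energy in the gas phase, the change from B3LYP-D3(BJ)/def2-SVP to PBE0-D3(BJ)/def2-SVP//B3LYP-D3(BJ)/def2-SVP lowers the barrier, counted from the separated molecules, by 2.4 kcal/mol. The other yields an 8.2 kcal/mol barrier in electronic energy above the separated molecules at PBE0-D3(BJ)/def2-TZVP//B3LYP-D3(BJ)/def2-SVP in the gas phase; in electronic energy in the gas phase, the change from B3LYP-D3(BJ)/def2-SVP to PBE0-D3(BJ)/def2-TZVP//B3LYP-D3(BJ)/def2-SVP raises the barrier, counted from the separated molecules, by 1.1 kcal/mol.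

What of the remaining pair of levels? The calculation finds a 10.2 kcal/mol barrier in electronic energy above the separated molecules at M06-2X/6-311+G(d,p)//B3LYP-D3(BJ)/def2-SVP in the gas phase; in electronic energy in the gas phase, the change from B3LYP-D3(BJ)/def2-SVP to M06-2X/6-311+G(d,p)//B3LYP-D3(BJ)/def2-SVP raises the barrier, counted from the separated molecules, by 3.1 kcal/mol. The final single point returns a 12.7 kcal/mol barrier in electronic energy above the separated molecules at M06-2X/def2-TZVP//B3LYP-D3(BJ)/def2-SVP in the gas phase; in electronic energy in the gas phase, the change from B3LYP-D3(BJ)/def2-SVP to M06-2X/def2-TZVP//B3LYP-D3(BJ)/def2-SVP raises the barrier, counted from the separated molecules, by 5.6 kcal/mol.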